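`CO[c:4]1o[cH:1][cH:6][cH:3]1.C[N:7]=[O:5]>>CO[C@:4]12O[C@H:1]([CH:6]=[CH:3]1)[O:5][N:7]2C`

`CC[c:4]1o[cH:1][cH:6][cH:3]1.C[N:7]=[O:5]>>CC[C@:4]12O[C@H:1]([CH:6]=[CH:3]1)[O:5][N:7]2C`

The two reactions drawn here belong to one class: read from left to right, each is a hetero-Diels-Alder reaction of a diene with a heterodienophile.

The methoxy member and the ethyl member share one partner, nitrosomethane, whose N7-O5 double bond has a methyl group on N7. They also share the furan ring: C4, C3, C6 and C1 make up the diene, and the ring oxygen links C4 to C1. In both reactions two bonds form: C4-N7 at one end of the diene and C1-O5 at the other. No bond is drawn as breaking outright. C4-C3 drops to a single bond, C6-C1 drops to a single bond, C3-C6 rises to a double bond, and N7-O5 drops to a single bond. One group is changed, and it sits on C4: the methoxy member has a methoxy group there, joined through its oxygen, and the ethyl member has an ethyl group, joined through carbon. C4 is itself a reacting atom, the one that takes the new bond to N7. The products are bridged bicycles on one skeleton: three bridges join C4 and C1, namely the ring oxygen, the C3-C6 double bond and the N7-O5 link. In each product C4 carries its group, the ring oxygen, N7 and C3, and C1 carries its hydrogen, the ring oxygen, O5 and C6.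

The energies in both media rest on the geometries optimised in the gas phase; every barrier below is an electronic energy at B3LYP-D3(BJ)/def2-SVP; at 1.0 kcal/mol or less a gap counts as too close to call; the two barriers have the same kind of zero: the separated molecules.

In the gas phase the calculation gives 14.4 kcal/mol for the methoxy member and 16.6 kcal/mol for the ethyl member: the two lie 2.2 kcal/mol apart, and the methoxy member has the lower barrier.

In a conductor-like polarizable continuum model of toluene the barrier is 14.5 kcal/mol for the methoxy member and 16.2 kcal/mol for the ethyl member, a gap of 1.7 kcal/mol with the methoxy member as the lower.

The methoxy member's barrier moves by +0.1 kcal/mol from the gas phase to the conductor-like model of toluene, the ethyl member's by -0.4 kcal/mol: the gap (the ethyl member's barrier less the methoxy member's) goes from +2.2 kcal/mol to +1.7 kcal/mol and so moves by 0.5 kcal/mol.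

For the 507 pairs counted in this class, which 515 reactions make up, barriers move by 0.5 kcal/mol in the median, gaps by 0.3 kcal/mol, each taken without its sign; in eight of ten pairs the gap moves by 0.7 kcal/mol at most; where the gap is called in the gas phase, in 355 pairs, the order holds in the conductor-like model of toluene in 337, turns in none and is too close to call in 18; this pair is among those counted.

Should a further pair of this class come up, the gap in the conductor-like model of toluene is usually found within 0.7 kcal/mol of the gap in the gas phase; a barrier by itself moves by 0.5 kcal/mol in the median, more than a gap (0.3 kcal/mol) but less than twice as far; the 0.7 kcal/mol comes from the spread of the gaps' moves and says nothing of the error of the continuum model.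

This pair's own move of the gap, 0.5 kcal/mol, lies within the 0.7 kcal/mol that covers eight cases of ten; and the order stands: the lower barrier is the methoxy member's in the gas phase and in the conductor-like model of toluene.

How often such an estimate holds was counted on some computed cases of the class; for further cases it may hold less often.

Each member's transition state is the exo one; the endo paths are not compared here.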